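Question: in the reaction `CC(=O)[C:5]#[N+:7][O-:1].COC[C:9]#[N:8]>>COC[c:9]1[o:1][n:7][c:5](C(C)=O)[n:8]1`, which bonds change between which atoms, and what stands on each reacting atom?

At the saddle point the bonds change in a ring of five reacting atoms, which runs O1, N7, C5, N8, C9 and back to O1. The step drawn here, read from left to right, is a 1,3-dipolar cycloaddition of a nitrile oxide to a nitrile.

The nitrile oxide is `CC(=O)[C:5]#[N+:7][O-:1]`. Its three reacting atoms form the chain C5, N7, O1. C5 is joined to N7 by a triple bond, N7 carries the formal positive charge, and O1, singly bonded to N7, carries the formal negative charge. C5 has one further substituent, an acetyl group, attached through its carbonyl carbon.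

The nitrile is `COC[C:9]#[N:8]`. Its two reacting atoms are C9 and N8, joined by a triple bond. N8 is terminal and bears nothing else, while C9 bears a methoxymethyl group, attached through its methylene carbon.

Two bonds form, and each links one end of the nitrile oxide to one end of the nitrile. C5-N8 joins the carbon end of the nitrile oxide to the nitrogen of the nitrile, and O1-C9 joins its oxygen end to the nitrile carbon. In a drawing of the ring with localised bonds, C5-N7 drops to a double bond and N8-C9 drops to a double bond. N7-O1 is drawn as a single bond on both sides of the arrow. The acetyl and methoxymethyl groups are drawn unchanged.

The product, `COC[c:9]1[n:8][c:5](C(C)=O)[n:7][o:1]1`, is a neutral five-membered ring of one oxygen, two nitrogens and two carbons, in which C5 bears the acetyl group and C9 the methoxymethyl group.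

Counted from the separated molecules; in this class two molecules meet at the saddle point; all at B3LYP-D3(BJ)/def2-SVP, geometries and harmonic frequencies too, as ideal gases at 298.15 K and 1 atm each. From electronic to Gibbs free energy a barrier adds three changes: zero-point energy, thermal enthalpy, and entropy times minus the temperature. A correction of +13.4 kcal/mol leads from 7.0 kcal/mol in electronic energy to 20.4 kcal/mol in free energy. Two molecules become one unit at the saddle point, so free motion turns into vibration: the entropy term alone comes to +13.1 kcal/mol. Four in five of 56 counted reactions of the class show a correction from +11.7 kcal/mol to +13.6 kcal/mol, median +12.7 kcal/mol; here it lies inside that range. For a further reaction of the class: its electronic barrier plus 12.7 kcal/mol, margin 1.0 kcal/mol: enough in at least four of five counted reactions. For this reaction the sum is 19.7 kcal/mol, the computed barrier 20.4 kcal/mol: a gap of 0.7 kcal/mol, inside the margin.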